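Notes to self: start with what sits at the reacting atoms in `O=[c:5]1[o:4][c:7](-c2ccc(C(F)F)cc2)[n:9][s:3]1>>O=[C:5]=[O:4].FC(F)c1ccc([C:7]#[N+:9][S-:3])cc1`. As drawn, from left to right, this step is a loss of carbon dioxide from a 1,3,4-oxathiazol-2-one to a nitrile sulfide.

C7 carries the aryl group, a benzene ring with a difluoromethyl group para to C7. C5 carries the carbonyl oxygen, the one oxygen of the reactant that has no label. Neither N9 nor S3 has a substituent. The heterocycle of the reactant has five ring atoms. O4 sits between C5 and C7, S3 sits between C5 and N9, and C7 and N9 are bonded to each other.

The product side has two molecules. One is carbon dioxide, `O=[C:5]=[O:4]`: its carbon is C5, and its oxygens are O4 and the unlabelled carbonyl oxygen. The other is the nitrile sulfide, `FC(F)c1ccc([C:7]#[N+:9][S-:3])cc1`, where a chain of C7, N9 and S3 hangs on the aryl group. N9 has a formal plus charge, and S3 has a formal minus charge and N9 as its one neighbour.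

Two bonds break, C7-O4 and S3-C5, and both are ring bonds. Their loss opens the heterocycle and splits its atoms between the two products: C5 and O4 in one, C7, N9 and S3 in the other. No new bond joins two atoms that were apart in the reactant. C5-O4 rises to a double bond. C7-N9 is drawn as a triple bond on the product side.

The comparison is of electronic energies in the gas phase; reaction energies are differences between the separate, relaxed molecules of the two sides; both levels are run on one set of geometries, from B3LYP-D3(BJ)/def2-SVP. For this step the calculation gives a reaction energy of 14.7 kcal/mol at B3LYP-D3(BJ)/def2-SVP and of 11.8 kcal/mol at B3LYP-D3(BJ)/def2-TZVP; that is a shift of -2.9 kcal/mol. Within the class, over 261 counted steps, shifts run from -3.2 kcal/mol to -2.2 kcal/mol in eight cases of ten, with a median of -2.9 kcal/mol; this step, one of those counted, lies inside that span. For a further step of this class, take 2.9 kcal/mol off the value at B3LYP-D3(BJ)/def2-SVP, and the result estimates its reaction energy at B3LYP-D3(BJ)/def2-TZVP, allowing 0.7 kcal/mol (how far the span above reaches from its median); what the margin covers is the shift's spread among the counted steps, not the error of either level. Worked on this step, 14.7 kcal/mol less 2.9 kcal/mol makes 11.8 kcal/mol: the value at B3LYP-D3(BJ)/def2-TZVP, to the tenth. B3LYP-D3(BJ)/def2-TZVP puts this step's reaction energy too low: on the same geometries ωB97M-V/def2-TZVP gives +22.2 kcal/mol.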